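Propyl formate is a propyl chain on an oxygen, and that oxygen carries the formyl group with its one hydrogen and its carbonyl oxygen. The product keeps the chain but is drawn with a hydroxyl group on a carbon that bears a formal negative charge, beside a positively charged ether oxygen. The whole change is `CCCO[CH:1]=[O:4]>>CCC[O+]=[C-:1][OH:4]`. One bond forms, O4-H1, and one bond breaks, C1-H1.

The IAO charges on the named atoms, at B3LYP-D3(BJ)/def2-SVP, in e, each at the reactant end of the path, at the transition state and at the product end: C1 0.40, 0.17, 0.08; H1 0.11, 0.35, 0.38; O4 -0.43, -0.49, -0.44. C1 is the formyl carbon, held between the ether oxygen and the carbonyl oxygen, and among the named atoms C1 has become more negative by 0.23 e on the way to the transition state, more than any other. H1 is the only hydrogen on that carbon and ends up in the hydroxyl group; the largest shift toward positive charge among the named atoms on the way to the transition state is H1's: 0.24 e. By the transition state the larger part of the shift in charge on the named atoms has taken place.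

Once more in the order reactant end of the path, transition state, product end, the bonds that change among the named atoms have these Wiberg orders (IAO basis, at B3LYP-D3(BJ)/def2-SVP): O4-H1 0.07, 0.33, 0.83; C1-H1 0.89, 0.53, 0.01; C1-O4 1.82, 1.61, 1.27. The bond from C1 to the ether oxygen also changes, from single to double as drawn, but is not counted in the sums below. The hydrogen hops from the carbon to the neighbouring oxygen, and the reacting atoms close a ring of three atoms at the transition state. For the two bonds to the hydrogen, none of the bonds that form or break is clearly ahead at the transition state: each has gone through 34% to 41% of its change in bond order. The Wiberg orders of an atom's own changing bonds, summed at the reactant end of the path, then at the transition state, then at the product end: C1 (C1-H1 and C1-O4): 2.71, 2.14, 1.28, with a value at the transition state that is neither its lowest nor its highest by as much as 0.10; H1 (O4-H1 and C1-H1): 0.96, 0.86, 0.84, with a value at the transition state that is neither its lowest nor its highest by as much as 0.10. For this hydrogen hop within the formyl group the calculation gives a barrier of 78.1 kcal/mol in electronic energy above the minimum at the reactant end of the path at ωB97M-V/def2-TZVP//B3LYP-D3(BJ)/def2-SVP in the gas phase.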